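Read from the drawing, `CC/[N:3]=[C:8](\CC(=O)OC)[N:1](C)[C:4](C)=O>>CC[N:3](/[C:8](CC(=O)OC)=[N:1]/C)[C:4](C)=O` has the carbon C8 at its centre: C8 carries a methylene group that leads on to a methyl ester, a double bond to N3 and a single bond to N1. The step drawn here, read from left to right, is a 1,3-shift of an acyl group between the two nitrogens of an amidine. N3 bears an ethyl group beside its double bond to C8. N1 bears a methyl group and the acetyl group, whose carbonyl carbon is C4; C4 carries a methyl group and a double bond to oxygen beside its bond to N1. The reactant is an open chain with no ring drawn in it, and the path from N3 to C4 runs through C8 and N1.

Four bonds change in this one step. C4-N3 forms, and C4-N1 breaks. N1-C8 rises to a double bond, and C8-N3 drops to a single bond. The acetyl group keeps its methyl group and its carbon-oxygen double bond on both sides of the arrow. The ethyl group, the methyl group on N1 and the methylene group with its ester also stand unchanged on both sides, each on the atom that bore it in the reactant. Reactant and product are isomers. What is new in the product is an amide-type link from N3 to the acetyl carbon C4, with N3 now bearing three single bonds, to the ethyl group, C4 and C8, while N1 now bears its methyl group and a double bond to C8.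

In this class one molecule passes through the saddle point; level, geometries and harmonic frequencies: B3LYP-D3(BJ)/def2-SVP; an ideal gas, 298.15 K, 1 atm; barriers count from the reactant at its lowest located minimum. Added here are the changes in zero-point energy and thermal enthalpy and the entropy term, which is minus the temperature times the change in entropy. In electronic energy 33.0 kcal/mol, in free energy 31.5 kcal/mol: this reaction's correction comes to -1.5 kcal/mol. 59 reactions of the class are counted: their median correction is -1.3 kcal/mol, and four of five run from -2.1 kcal/mol to -0.5 kcal/mol; here it lies inside that range. Among these reactions a correction of -1.3 kcal/mol brought the electronic barrier to the one in free energy, within a margin of 0.8 kcal/mol, in at least four cases in five. Here: 33.0 kcal/mol less 1.3 kcal/mol leaves 31.7 kcal/mol, against 31.5 kcal/mol computed: 0.2 kcal/mol apart, inside the margin.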